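Here is the drawing: `COc1nc[c:8]([N:4]=[N+:5]=[N-:2])[n:7][cH:3]1>>COc1nc[c:8]2[n:7]([cH:3]1)[n:2][n:5][n:4]2`. The forecaster pictured the end nitrogen N2 swinging toward the ring nitrogen N7. As drawn, from left to right, this step is an azide-tetrazole ring closure.

I read the drawing myself now. C8 carries the azide through N4. The chain runs N4, N5, N2. N5 is drawn with the positive charge and N2 with the negative one. In the product neither carries a formal charge. N7 sits in the ring between C8 and C3. The methoxy group stands on the ring carbon next to C3. One bond forms, N7-N2. No drawn bond breaks. The reactant has one ring. The product has a five-membered ring fused to a six-membered ring. I take that as settled. Three questions remain: height, length, position.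

Height comes up for me now. The forecaster reasoned that the pyrazine ring was poor in electrons. It reasoned that the methoxy group would give N7 only a small push. N7 should then be a weak nucleophile. The forecaster thought that the azide would lie ready for this motion. It thought that a rotation about the bond to C8 would be enough. The forecaster concluded that the electron-poor ring should keep the barrier on the high side.

Now length and position. The forecaster expected the azide to need a considerable bend before overlap became effective. It reasoned that the forming bond would still be long at the top of the climb. That distance should lie beyond a single bond. The forecaster assumed a step close to thermoneutral. It concluded that the transition state would be central.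

Now the calculation. The path runs in one stage. The level is ωB97M-V/def2-TZVP//B3LYP-D3(BJ)/def2-SVP in the gas phase and the energies are given in electronic energy with zero-point energy, unless something else is named; a barrier is counted from the minimum at the reactant end of the path. I take the height of the climb. The calculation gives a barrier in electronic energy with zero-point energy above the minimum at the reactant end of the path at ωB97M-V/def2-TZVP//B3LYP-D3(BJ)/def2-SVP in the gas phase that comes to 22.1 kcal/mol. The blind forecast of 21.0 kcal/mol for the barrier in electronic energy with zero-point energy above the minimum at the reactant end of the path at ωB97M-V/def2-TZVP//B3LYP-D3(BJ)/def2-SVP in the gas phase was 1.1 kcal/mol too low, which counts as a hit. I note next a reaction energy of 0.5 kcal/mol in electronic energy with zero-point energy between the minima at the two ends of the path at ωB97M-V/def2-TZVP//B3LYP-D3(BJ)/def2-SVP in the gas phase.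

I move to the new bond. The optimised structure has N7-N2 measuring 1.92 Å at the transition state. The forecast of 2.00 Å for N7-N2 was 0.08 Å too long, which counts as a hit. For scale, I put beside it N7-N2 measuring 1.34 Å at the product end of the path.

How far have the electrons moved? By bond order is meant the Wiberg bond order in the IAO basis, by charge the IAO charge, at B3LYP-D3(BJ)/def2-SVP. The two ends of the new bond come next. I set N7 with a charge of -0.28 e at the reactant end of the path beside N7 with a charge of -0.13 e at the transition state. I set N2 with a charge of -0.14 e at the reactant end of the path beside N2 with a charge of -0.08 e at the transition state.

How far have the bonds come? The new bond stands at an N7-N2 bond order of 0.50. N7-N2 has made 40% of its change in bond order. Beside it I read a C8-N4 bond order of 1.19, an N5-N2 bond order of 2.03 and a C3-N7 bond order of 1.38. That leaves the position of the saddle point. The blind forecast that the transition state would be central holds: the saddle point is central.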